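`C[Si](C)(C)[C@:3]1(C)[CH2:9][N:5]1[N:7]=O`

The substrate is built on a three-membered ring of two carbons and one nitrogen. C3 is a quaternary ring carbon: it bears a trimethylsilyl group and a methyl group, it is bonded to C9 and N5, and it is a stereocentre as drawn. C9 is a ring methylene with nothing on it besides its two hydrogens. N5, the ring nitrogen, carries the nitroso group through N7, and the oxygen stands at the end of that chain. The step under discussion is written as `C[Si](C)(C)[C@:3]1(C)[CH2:9][N:5]1[N:7]=O>>C[Si](C)(C)[C:3](C)=[CH2:9].O=[N+:7]=[N-:5]`. As drawn, from left to right, this step is a cheletropic loss of nitrous oxide from an N-nitrosoaziridine.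

Reading the two sides against each other, C3-N5 and C9-N5 both break, so the ring nitrogen loses its two bonds to carbon. C3-C9 rises to a double bond, and the silyl and methyl groups stay on C3 in the alkene. N5-N7 gains double-bond character. The two ring carbons end up in the alkene, while N5, N7 and the oxygen end up in nitrous oxide.

The saddle point and the minima on both sides were optimised at B3LYP-D3(BJ)/def2-SVP in the gas phase, and each other level named below is a single point on those geometries. How high does the saddle point stand above the reactant, and by how much does that figure differ from level to level? What reaction energy comes out at each level? The discussion concerns this one saddle point and these levels, and it passes no judgement on which of them is right. Barriers are counted from the reactant at its lowest located minimum; unless something else is named they are given in electronic energy, in the gas phase, at B3LYP-D3(BJ)/def2-SVP.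

Begin with the levels that keep the basis set of the optimisation. Among these, going from B3LYP-D3(BJ)/def2-SVP to B3LYP/def2-SVP//B3LYP-D3(BJ)/def2-SVP, in electronic energy in the gas phase, moves the barrier, counted from the reactant at its lowest located minimum, by 0.3 kcal/mol, which counts as about the same. Staying with that basis set, going from B3LYP-D3(BJ)/def2-SVP to PBE0-D3(BJ)/def2-SVP//B3LYP-D3(BJ)/def2-SVP, in electronic energy in the gas phase, raises the barrier, counted from the reactant at its lowest located minimum, by 5.1 kcal/mol. Two levels remain, which share one functional and differ in basis set. Of this pair, going from B3LYP-D3(BJ)/def2-SVP to ωB97X-D/6-311+G(d,p)//B3LYP-D3(BJ)/def2-SVP, in electronic energy in the gas phase, raises the barrier, counted from the reactant at its lowest located minimum, by 3.2 kcal/mol. For the other member, going from B3LYP-D3(BJ)/def2-SVP to ωB97X-D/def2-TZVP//B3LYP-D3(BJ)/def2-SVP, in electronic energy in the gas phase, raises the barrier, counted from the reactant at its lowest located minimum, by 3.4 kcal/mol.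

With the shifts stated, the barriers themselves can be set down in the same order. The barrier in electronic energy above the reactant at its lowest located minimum in the gas phase, always with the saddle point and the minima on both sides as optimised at B3LYP-D3(BJ)/def2-SVP, comes to 22.4 kcal/mol at B3LYP-D3(BJ)/def2-SVP, 22.7 kcal/mol at B3LYP/def2-SVP, 27.5 kcal/mol at PBE0-D3(BJ)/def2-SVP, 25.6 kcal/mol at ωB97X-D/6-311+G(d,p) and 25.8 kcal/mol at ωB97X-D/def2-TZVP.

The reaction energies remain, taken level by level in that order. For this step the calculation arrives at a -20.8 kcal/mol reaction energy in electronic energy between the separate, relaxed molecules of the two sides at B3LYP-D3(BJ)/def2-SVP in the gas phase. Next in the sequence comes a -26.1 kcal/mol reaction energy in electronic energy between the separate, relaxed molecules of the two sides at B3LYP/def2-SVP//B3LYP-D3(BJ)/def2-SVP in the gas phase. The entry after it is a -14.8 kcal/mol reaction energy in electronic energy between the separate, relaxed molecules of the two sides at PBE0-D3(BJ)/def2-SVP//B3LYP-D3(BJ)/def2-SVP in the gas phase. For the pair that shares a functional, there is a -19.2 kcal/mol reaction energy in electronic energy between the separate, relaxed molecules of the two sides at ωB97X-D/6-311+G(d,p)//B3LYP-D3(BJ)/def2-SVP in the gas phase. The sequence closes with a -23.2 kcal/mol reaction energy in electronic energy between the separate, relaxed molecules of the two sides at ωB97X-D/def2-TZVP//B3LYP-D3(BJ)/def2-SVP in the gas phase.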